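The forecaster had the structures, the list of bonds that change, the level, the medium and the question, and no number of the calculation. The reaction as drawn: `COC(OC)[C:1]#[N+:9][S-:2].FC(F)(F)[C:3]#[CH:5]>>COC(OC)[c:1]1[n:9][s:2][c:3](C(F)(F)F)[cH:5]1`.

The step drawn here, read from left to right, is a 1,3-dipolar cycloaddition of a nitrile sulfide to an alkyne.

Reading the drawing: partner A is `COC([C:1]#[N+:9][S-:2])OC`, which bears C1, S2 and N9, and partner B is `[CH:5]#[C:3]C(F)(F)F`, which bears C3 and C5. In partner A the atoms C1, N9 and S2 form a chain, and C1 carries a carbon with two methoxy groups. In partner B, C3 carries the trifluoromethyl group and C5 carries a hydrogen. C1-C5 and S2-C3 are the two bonds that form. C1-N9 and C5-C3 are both drawn as triple bonds on the left side. The drawn product has a five-membered ring.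

The forecaster reasoned that the trifluoromethyl group would lower the empty orbitals of partner B. It expected the filled orbital of partner A to meet that empty orbital across a small gap. It thought that this filled orbital would sit mainly on the soft sulfur. The forecaster judged that partner A would bend easily and that distortion toward the cyclic geometry would cost little. The forecaster argued that S2 would be reaching the less polarized end of the alkyne at C3. That orientation should carry a penalty, but it expected the barrier to stay low all the same.

For the geometry, the forecaster reasoned that a bond between two first-row atoms would be tight, which should keep C1-C5 short at the saddle point. It expected S2-C3 to stay long there, since sulfur would be large and diffuse. The forecaster judged that both distances would remain beyond their final values and that partner A would be only partly bent. The forecaster pictured a strongly exothermic formation of the ring, and it concluded that the transition state would be early.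

Now the calculation, and the convention for everything below. What follows is electronic energy at ωB97M-V/def2-TZVP on geometries from B3LYP-D3(BJ)/def2-SVP in the gas phase wherever nothing else is named, with each barrier counted from the separated molecules.

Orbitals to begin with. Partner A comes with the HOMO of partner A at -6.0 eV at B3LYP-D3(BJ)/def2-SVP and the LUMO of partner A at -0.6 eV at B3LYP-D3(BJ)/def2-SVP. Partner B comes with the HOMO of partner B at -8.9 eV at B3LYP-D3(BJ)/def2-SVP and the LUMO of partner B at -0.3 eV at B3LYP-D3(BJ)/def2-SVP. The gap from the HOMO of partner B to the LUMO of partner A at B3LYP-D3(BJ)/def2-SVP, 8.3 eV, is larger than the gap from the HOMO of partner A to the LUMO of partner B at B3LYP-D3(BJ)/def2-SVP, 5.7 eV.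

Next the energy of the step from end to end. The calculation gives a reaction energy in electronic energy between the separate, relaxed molecules of the two sides at ωB97M-V/def2-TZVP//B3LYP-D3(BJ)/def2-SVP in the gas phase that comes to -94.6 kcal/mol.

Then the climb itself. The step has a barrier in electronic energy above the separated molecules at ωB97M-V/def2-TZVP//B3LYP-D3(BJ)/def2-SVP in the gas phase that comes to 4.9 kcal/mol. The blind forecast of 12.0 kcal/mol for the barrier in electronic energy above the separated molecules at ωB97M-V/def2-TZVP//B3LYP-D3(BJ)/def2-SVP in the gas phase came out 7.1 kcal/mol too high.

What goes into that climb can be looked at by pulling the saddle point apart into its two partners. On the cost of distortion, the electronic distortion energy of partner A at B3LYP-D3(BJ)/def2-SVP in the gas phase, 9.9 kcal/mol, is larger than that of partner B, 5.3 kcal/mol. Against those costs stands an electronic interaction energy of -15.2 kcal/mol between the two distorted partners at the transition state at B3LYP-D3(BJ)/def2-SVP in the gas phase.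

Now the two new bonds, one at a time. The optimised structure has C1-C5 measuring 2.30 Å at the transition state. The forecast of 2.22 Å for C1-C5 came out 0.08 Å too short, which counts as a hit.

The second new bond, the one to sulfur, is next. The saddle point has S2-C3 measuring 2.80 Å. The forecast of 2.60 Å for S2-C3 came out 0.20 Å too short.

For scale, the path ends with C1-C5 measuring 1.43 Å at the product end of the path and S2-C3 measuring 1.73 Å.

Lengths alone are a rough ruler, so bond orders come next. The charges are IAO charges and the bond orders are of Wiberg's kind, in the IAO basis, at B3LYP-D3(BJ)/def2-SVP. The saddle point carries C1-C5 with a bond order of 0.22 at the transition state and S2-C3 with a bond order of 0.18. The two bonds drawn triple on the left stand with C1-N9 with a bond order of 2.22 and C5-C3 with a bond order of 2.64.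

As progress figures, C1-C5 has covered 17% of the way to its product bond order, and S2-C3 has covered 15% of the way to its product bond order. The two forming bonds have made 16% of their change in bond order on average. The path has a single stage.

On the place of the saddle point along that path, the blind forecast that the transition state would be early holds: the transition state is early.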